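`[CH:2]#[N+:7][CH2-:5].N#CC[CH:1]=[CH2:8]>>N#CC[C@H:1]1[CH:2]=[N:7][CH2:5][CH2:8]1`

`[CH:2]#[N+:7][CH2-:5].CNC(=O)[CH:1]=[CH2:8]>>CNC(=O)[C@H:1]1[CH:2]=[N:7][CH2:5][CH2:8]1`

Each of the two reactions drawn here, read from left to right, is a 1,3-dipolar cycloaddition of a nitrile ylide to an alkene.

What stays the same in both is the nitrile ylide `[CH:2]#[N+:7][CH2-:5]`, a three-atom chain running from the carbon C2 through the nitrogen N7, which carries the positive charge, to the methylene carbon C5, which carries the negative charge. Each member brings it a terminal alkene with the double bond C1-C8, where C8 is the methylene end. In both, C2-C1 forms, C5-C8 forms, C2-N7 drops from a triple to a double bond and C1-C8 drops to a single bond; no bond breaks as drawn. The one group changed stands on C1, an atom that gains a bond: the cyanomethyl member has a methylene carrying a cyano group there, and the methylcarbamoyl member has an amide carbonyl whose nitrogen bears a methyl group. Each product, `N#CC[C@H:1]1[CH:2]=[N:7][CH2:5][CH2:8]1` and `CNC(=O)[C@H:1]1[CH:2]=[N:7][CH2:5][CH2:8]1`, is a five-membered ring with a carbon-nitrogen double bond, and the changed group remains on C1.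

One set of geometries, from B3LYP-D3(BJ)/def2-SVP, serves both levels; no lower barrier is named where the two lie within 1.0 kcal/mol; either member's barrier starts from the separated molecules; the numbers compared are electronic energies in the gas phase.

For the cyanomethyl member the barrier at M06-2X/def2-TZVP is 4.9 kcal/mol, for the methylcarbamoyl member it is 2.6 kcal/mol; the methylcarbamoyl member's is the lower by 2.3 kcal/mol.

The cyanomethyl member comes to a barrier of 5.0 kcal/mol at ωB97M-V/def2-TZVP, the methylcarbamoyl member to one of 2.6 kcal/mol; between the two lies a gap of 2.4 kcal/mol, the methylcarbamoyl member being the lower.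

The change from M06-2X/def2-TZVP to ωB97M-V/def2-TZVP moves the cyanomethyl member's barrier by +0.1 kcal/mol and the methylcarbamoyl member's by 0.0 kcal/mol: the gap (the methylcarbamoyl member's barrier less the cyanomethyl member's) goes from -2.3 kcal/mol to -2.4 kcal/mol and so moves by 0.1 kcal/mol.

With 177 pairs of 187 reactions of this class counted, by size, the median move is 0.2 kcal/mol for a barrier and 0.2 kcal/mol for a gap, and eight gaps of ten move by 0.4 kcal/mol or less; the order that is called at M06-2X/def2-TZVP, in 133 pairs, stands at ωB97M-V/def2-TZVP in 129, is turned round in none and is too close to call in 4; this pair is one of those counted.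

Should a further pair of this class come up, the gap at M06-2X/def2-TZVP carries over to ωB97M-V/def2-TZVP as it is, within 0.4 kcal/mol in eight cases of ten; a single barrier moves no further here than a gap: 0.2 kcal/mol in the median against 0.2 kcal/mol; these numbers are on the change of level alone, not on how true either level is.

Worked on this pair: a move of 0.1 kcal/mol, within the allowance of 0.4 kcal/mol; the methylcarbamoyl member has the lower barrier at M06-2X/def2-TZVP and at ωB97M-V/def2-TZVP alike: the order holds.

How often such an estimate holds was counted on some computed cases of the class; for further cases it may hold less often.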